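`c1cc[n:1]cc1.Fc1ccc([CH2:4][Cl:5])cc1`

The nitrogen N1 of `c1cc[n:1]cc1` carries no substituent and has a ring carbon bonded on each side. That molecule is a ring of six atoms, and five of them are carbon. In `Fc1ccc([CH2:4][Cl:5])cc1`, the carbon C4 is a methylene group: it holds two hydrogens, the chlorine Cl5 and a benzene ring. A fluorine stands on that ring, para to the methylene group.

The reaction as drawn is `c1cc[n:1]cc1.Fc1ccc([CH2:4][Cl:5])cc1>>Fc1ccc([CH2:4][n+:1]2ccccc2)cc1.[Cl-:5]`. The step drawn here, read from left to right, is a Menshutkin-type alkylation of an azine at nitrogen by an alkyl halide. Reading the two sides, one bond forms, N1-C4, and one bond breaks, C4-Cl5. On the right, N1 carries a formal positive charge and three carbons: its two ring neighbours and C4. Cl5 stands alone there as an anion, and C4 keeps its two hydrogens and its bond to the fluorinated ring. The fluorine and the ring atoms keep their bonds on both sides of the arrow, so the change is confined to N1, C4 and Cl5.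

What the drawing leaves open is the course of these two changes along the path: its height, the place of the transition state, and the sequence of the two bonds. Barriers are counted from the complex of the two partners; unless something else is named they are given in electronic energy, in a conductor-like polarizable continuum model of acetonitrile, at B3LYP-D3(BJ)/ma-def2-SVP (with p functions on hydrogen); the geometries were optimised in that medium too. By bond order is meant the Wiberg bond order in the IAO basis.

The two bonds at C4 are the ones to look at along the path: 1% into the stretch of the path in which the bonds change, the electronic energy at B3LYP-D3(BJ)/ma-def2-SVP (with p functions on hydrogen) in a conductor-like polarizable continuum model of acetonitrile stands at 3.2 kcal/mol above the complex of the two partners; N1-C4 is 2.68 Å long (bond order 0.04), C4-Cl5 is 1.94 Å long (0.84). Where does the transition state lie? The transition state comes at 38% of the stretch of the path in which the bonds change. How high does it stand? The computed path has a 9.6 kcal/mol barrier in electronic energy above the complex of the two partners at B3LYP-D3(BJ)/ma-def2-SVP (with p functions on hydrogen) in a conductor-like polarizable continuum model of acetonitrile. Beside that figure stands an 18.2 kcal/mol barrier in electronic energy above the complex of the two partners at ωB97M-V/def2-TZVP//B3LYP-D3(BJ)/ma-def2-SVP (with p functions on hydrogen) in a conductor-like polarizable continuum model of acetonitrile.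

Which of the bonds at C4 has come further at that saddle point? At the transition state, N1-C4 is less advanced than C4-Cl5. How far along are the two bonds there, taken as a pair? The two forming and breaking bonds have made 39% of their change in bond order at the transition state, on average: by that measure (under 40% early, over 60% late) it is early; where it lies on the way, in per cent of the stretch, is another measure. Do N1-C4 and C4-Cl5 change together or one after the other? Along the path C4-Cl5 changes before N1-C4. Each bond has its own midpoint: C4-Cl5 reaches half of its change at 36% of the stretch of the path in which the bonds change, and N1-C4 reaches half of its change at 61% of that stretch. The path has a single stage.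

N1 and Cl5 are the atoms to look at once more, each in its distance from C4: 73% into the stretch of the path in which the bonds change, the electronic energy at B3LYP-D3(BJ)/ma-def2-SVP (with p functions on hydrogen) in a conductor-like polarizable continuum model of acetonitrile stands at 2.1 kcal/mol above the complex of the two partners; N1-C4 is 1.93 Å long (bond order 0.60), C4-Cl5 is 2.77 Å long (0.10). The point at 73% of that stretch is not the path's end: its energy stands 25.1 kcal/mol above the minimum at the product end of the path. The calculation gives a reaction energy of -23.0 kcal/mol in electronic energy between the minima at the two ends of the path at B3LYP-D3(BJ)/ma-def2-SVP (with p functions on hydrogen) in a conductor-like polarizable continuum model of acetonitrile. This step's reaction energy is better taken from ωB97M-V/def2-TZVP, which on the same geometries gives -15.6 kcal/mol.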